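The bonds in play stand in this drawing, `CCOC[CH:2]=[O+:9][BH-:1](C)C>>CCOC[CH2:2][O:9][B:1](C)C`: H1-C2 forms and B1-H1 breaks. As drawn, from left to right, this step is a hydride shift from boron to carbon in the Lewis adduct of a borane and a carbonyl compound.

Let us read the drawing slowly. On the left, B1 carries two methyl groups and H1, bears a formal negative charge, and is bonded to O9, which bears a formal positive charge. C2 is double-bonded to O9 and also carries the ethoxymethyl chain. On the right, both formal charges are gone, the former H1 is bonded to C2, and B1 keeps its two methyl groups and its bond to O9. C2-O9 drops to a single bond. H1 travels between two atoms that are both bonded to O9, and the ethoxy end of the chain is drawn alike on both sides.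

So we put three questions on the board. How high is the saddle point between these two structures? From where do we count that height? And how far does the number move when we change the level on the same geometries?

Barriers are counted from the reactant at its lowest located minimum; unless something else is named they are given in electronic energy, in the gas phase, at ωB97M-V/def2-TZVP//B3LYP-D3(BJ)/def2-SVP. The climb to the saddle point comes out as an 11.0 kcal/mol barrier in electronic energy above the reactant at its lowest located minimum at ωB97M-V/def2-TZVP//B3LYP-D3(BJ)/def2-SVP in the gas phase.

Now the starting point. The minimum at the reactant end of the path is a starting point of its own. From it we write down a 10.7 kcal/mol barrier in electronic energy above the minimum at the reactant end of the path at ωB97M-V/def2-TZVP//B3LYP-D3(BJ)/def2-SVP in the gas phase.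

Next we hold the geometries still and go through the levels. The barrier in electronic energy above the reactant at its lowest located minimum in the gas phase, always with the saddle point and the minima on both sides as optimised at B3LYP-D3(BJ)/def2-SVP, comes to 11.5 kcal/mol at B3LYP-D3(BJ)/def2-SVP, 11.3 kcal/mol at ωB97X-D/def2-SVP, 10.8 kcal/mol at ωB97X-D/def2-TZVP and 11.0 kcal/mol at ωB97M-V/def2-TZVP. We now read the shifts against the level of the geometries themselves. Set against B3LYP-D3(BJ)/def2-SVP, ωB97X-D/def2-SVP//B3LYP-D3(BJ)/def2-SVP moves the barrier, counted from the reactant at its lowest located minimum, by 0.2 kcal/mol, which counts as about the same, both in electronic energy in the gas phase. Then we take the same functional on the other basis. Set against B3LYP-D3(BJ)/def2-SVP, ωB97X-D/def2-TZVP//B3LYP-D3(BJ)/def2-SVP moves the barrier, counted from the reactant at its lowest located minimum, by 0.7 kcal/mol, which counts as about the same, both in electronic energy in the gas phase.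

Last, we turn to where the step leads. The path closes with a -46.4 kcal/mol reaction energy in electronic energy between the minima at the two ends of the path at B3LYP-D3(BJ)/def2-SVP in the gas phase. The calculation reports a -46.2 kcal/mol reaction energy in electronic energy between the minima at the two ends of the path at ωB97M-V/def2-TZVP//B3LYP-D3(BJ)/def2-SVP in the gas phase.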